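Which bonds change in `CS[C@]1(C)C[C@H:7]2[C:5](=O)[O:3][C@@H:1]1[CH:6]=[CH:4]2>>O=[C:5]=[O:3].CS[C@]1(C)C[CH:7]=[CH:4][CH:6]=[CH:1]1`, and what sits at the reacting atoms?

As drawn, from left to right, this step is a retro-Diels-Alder loss of carbon dioxide from the bicyclic adduct of a 2-pyrone and an alkene.

C1 carries one hydrogen and the ester oxygen O3, and it is bonded to a ring carbon that bears a methylthio group and a methyl group. C7 carries one hydrogen and the carbonyl carbon C5, and its ring neighbour is a methylene group, which links it to that same substituted carbon. C5 also bears the carbonyl oxygen. C4 and C6 are the alkene carbons of the reactant, each with one hydrogen; C6 is bonded to C1, and C4 to C7. The reactant is a bicycle in which three two-atom bridges span C1 and C7: the ester unit of O3 and C5, the alkene unit of C4 and C6, and the unit of the substituted carbon and the methylene group.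

The product side holds two molecules. One is carbon dioxide, made up of C5, O3 and the carbonyl oxygen. The other is a cyclohexadiene, a ring of six atoms whose alkene carbons run C7, C4, C6, C1. Two bonds break: C7-C5 and C1-O3. Between atoms already joined, C7-C4, C6-C1 and O3-C5 each rise to a double bond, and C4-C6 drops to a single bond.

One set of geometries, optimised at B3LYP-D3(BJ)/def2-SVP, serves both levels; electronic energies in the gas phase are used throughout; reaction energies are differences between the separate, relaxed molecules of the two sides.

For this step the calculation gives a reaction energy of -6.5 kcal/mol at B3LYP-D3(BJ)/def2-SVP and of -12.7 kcal/mol at B3LYP-D3(BJ)/def2-TZVP; the shift is -6.2 kcal/mol.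

Within the class, over 384 counted steps, the same change of level shifts the reaction energy by -6.7 kcal/mol in the median, by -7.5 kcal/mol to -6.2 kcal/mol in eight of ten; among those counted, this step lies at the upper end of that span.

Given a further step of the class, take 6.7 kcal/mol off its reaction energy at B3LYP-D3(BJ)/def2-SVP to estimate the one at B3LYP-D3(BJ)/def2-TZVP, allowing 0.8 kcal/mol, that span's farthest reach from its median; that margin is on the change of level alone.

This step by the rule: -6.5 kcal/mol less 6.7 kcal/mol comes to -13.2 kcal/mol; the value computed at B3LYP-D3(BJ)/def2-TZVP is -12.7 kcal/mol, a gap of 0.5 kcal/mol, inside the margin. On the same geometries the more reliable ωB97M-V/def2-TZVP gives this step a reaction energy of -4.1 kcal/mol.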